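Let us put the step on the board and read it slowly: `CCOC(=O)c1cc[c:7]([N:5]=[N+:4]=[N-:2])[n:8]c1>>CCOC(=O)c1cc[c:7]2[n:5][n:4][n:2][n:8]2c1`. The forecaster thought that the ring nitrogen N8 would use its lone pair to attack the terminal azide nitrogen N2. The step drawn here, read from left to right, is an azide-tetrazole ring closure.

We look at the drawing with that thought in mind. On the left stands a six-membered ring with one nitrogen and an azide chain on one of its carbons. That nitrogen is N8, its neighbour C7 carries the chain, and the chain runs from N5 through N4 to N2. The ester group sits on a ring carbon two bonds away from N8. On the right, a five-membered ring shares an edge with the six-membered ring. One bond forms, N8-N2, and none breaks.

What should the closure cost? The forecaster reasoned that the azide must bend from near linear to the angle of a five-membered ring. It reasoned that N8 must give up part of its lone pair density. It expected both demands to cost energy. The ester group was thought to pull density out of the ring. That pull should lower the nucleophilicity of N8. The closure should then be somewhat harder than in the unsubstituted parent. The forecaster concluded that these costs would fix the barrier at one definite figure.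

What should the transition state look like? The forecaster pictured the bending of the azide and the reorganisation of its pi system as concerted. It assumed that neither the reactant side nor the product side would dominate the energetics. A roughly midway geometry should follow from that. The forming bond should be well on its way and still short of its final length. The forecaster concluded that the transition state would be central.

Now we turn to the calculation, and we take our time over it. Before any energy goes on the board, we fix the convention: unless something else is named, an energy here is an electronic energy at ωB97M-V/def2-TZVP on geometries from B3LYP-D3(BJ)/def2-SVP in the gas phase, and a barrier is counted from the reactant at its lowest located minimum. We start with the two ends of the path, where the calculation gives a reaction energy of -3.6 kcal/mol in electronic energy between the separate, relaxed molecules of the two sides at ωB97M-V/def2-TZVP//B3LYP-D3(BJ)/def2-SVP in the gas phase. Along the path the bonds change in one stage.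

How much does a continuum around the molecule move the climb? Going from the gas phase to a conductor-like polarizable continuum model of acetonitrile at B3LYP-D3(BJ)/def2-SVP, in electronic energy, moves the barrier, counted from the reactant at its lowest located minimum, by 0.9 kcal/mol, which counts as about the same. The second model of that solvent has its say as well: going from the gas phase to the SMD (solvation model based on density) continuum model of acetonitrile at B3LYP-D3(BJ)/def2-SVP, in electronic energy, lowers the barrier, counted from the reactant at its lowest located minimum, by 1.8 kcal/mol. We ask the same of the other solvent, with the first model: going from the gas phase to a conductor-like polarizable continuum model of toluene at B3LYP-D3(BJ)/def2-SVP, in electronic energy, moves the barrier, counted from the reactant at its lowest located minimum, by 0.5 kcal/mol, which counts as about the same. The second model gives its own answer there: going from the gas phase to the SMD (solvation model based on density) continuum model of toluene at B3LYP-D3(BJ)/def2-SVP, in electronic energy, lowers the barrier, counted from the reactant at its lowest located minimum, by 1.2 kcal/mol.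

Now for the climb itself: the barrier in electronic energy above the reactant at its lowest located minimum in the gas phase, always with the saddle point and the minima on both sides as optimised at B3LYP-D3(BJ)/def2-SVP, comes to 20.5 kcal/mol at B3LYP-D3(BJ)/def2-SVP, 17.8 kcal/mol at B3LYP-D3(BJ)/6-31G(d), 20.4 kcal/mol at B3LYP-D3(BJ)/def2-TZVP, 23.6 kcal/mol at M06-2X/def2-TZVP and 20.1 kcal/mol at ωB97M-V/def2-TZVP. The blind forecast of 24.0 kcal/mol for the barrier in electronic energy above the reactant at its lowest located minimum at ωB97M-V/def2-TZVP//B3LYP-D3(BJ)/def2-SVP in the gas phase was 3.9 kcal/mol too high.

We leave the energies there and go back to the drawing, to the one new bond. The path ends with N8-N2 at 1.36 Å at the product end of the path and passes its saddle point with N8-N2 at 1.98 Å at the transition state. The forecast of 1.95 Å for N8-N2 was 0.03 Å too short, which counts as a hit.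

Lengths are one measure of that bond, and we want two others. For these, by bond order is meant the Wiberg bond order in the IAO basis, by charge the IAO charge, at B3LYP-D3(BJ)/def2-SVP. We begin with the atoms at the two ends of the new bond. We set a charge of -0.31 e on N8 at the reactant end of the path beside a charge of -0.18 e on N8 at the transition state. In the same way we set a charge of -0.12 e on N2 at the reactant end of the path beside a charge of -0.06 e on N2 at the transition state.

Then we write the three changing bonds in a column on the board: N8-N2, C7-N5 and N4-N2. Next to them go the values at the saddle point, where the calculation has an N8-N2 bond order of 0.45, a C7-N5 bond order of 1.21 and an N4-N2 bond order of 2.11. For the new bond we can also mark the distance covered: N8-N2 has covered 37% of the way to its product bond order. On the place of the saddle point along the path, the blind forecast that the transition state would be central does not hold: the saddle point is early.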